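The question is how high the barrier of this step is and which number that word stands for. In `COC/[CH:9]=[CH:2]/[CH:4]=[CH2:3].O=[N+]([O-])[C:8]#[C:1]C(F)(F)F>>COC[C@H:9]1[CH:2]=[CH:4][CH2:3][C:1](C(F)(F)F)=[C:8]1[N+](=O)[O-]`, C9 at one end of the diene carries a methoxymethyl group, and C3 at the other end is a methylene end with no substituent. In the alkyne, C8 carries the nitro group and C1 carries the trifluoromethyl group. The step drawn here, read from left to right, is a Diels-Alder reaction with an alkyne as the dienophile. Two bonds form, C3-C1 and C9-C8, and the product holds a six-membered ring. C4-C2 rises to a double bond, C3-C4 and C2-C9 each drop to a single bond, and C1-C8 goes from triple to double as drawn.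

How high is the saddle point on the way to that ring? Does the height stay the same when the kind of energy changes, and which way does each change go? One convention comes first: unless something else is named, an energy here is an electronic energy at ωB97M-V/def2-TZVP on geometries from B3LYP-D3(BJ)/def2-SVP in the gas phase and a barrier is counted from the separated molecules.

The bare electronic energy yields a 6.3 kcal/mol barrier in electronic energy above the separated molecules at ωB97M-V/def2-TZVP//B3LYP-D3(BJ)/def2-SVP in the gas phase. The next kind of energy brings zero-point energy into the count, and with it stands a 7.7 kcal/mol barrier in electronic energy with zero-point energy above the separated molecules at ωB97M-V/def2-TZVP//B3LYP-D3(BJ)/def2-SVP in the gas phase. As a shift, at B3LYP-D3(BJ)/def2-SVP in the gas phase, electronic energy with zero-point energy in place of electronic energy raises the barrier, counted from the separated molecules, by 1.4 kcal/mol.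

The enthalpy of activation is the enthalpy difference between the transition state and the separated molecules, which counts the zero-point energy and the thermal energy of motion on top of the electronic energy. For this step the calculation arrives at a 7.1 kcal/mol barrier in enthalpy above the separated molecules at ωB97M-V/def2-TZVP//B3LYP-D3(BJ)/def2-SVP in the gas phase. As a shift, at B3LYP-D3(BJ)/def2-SVP in the gas phase, enthalpy in place of electronic energy moves the barrier, counted from the separated molecules, by 0.8 kcal/mol: the two values count as about the same.

What happens on the move to free energy? The answer is a 22.3 kcal/mol barrier in free energy (harmonic, 1 atm) above the separated molecules at ωB97M-V/def2-TZVP//B3LYP-D3(BJ)/def2-SVP in the gas phase. As a shift, at B3LYP-D3(BJ)/def2-SVP in the gas phase, free energy (harmonic, 1 atm) in place of electronic energy raises the barrier, counted from the separated molecules, by 16.0 kcal/mol. The treatment of the low modes is the next choice, and it brings a 22.6 kcal/mol barrier in free energy (low modes after Grimme, 1 atm) above the separated molecules at ωB97M-V/def2-TZVP//B3LYP-D3(BJ)/def2-SVP in the gas phase. The standard state is the final choice, and the two treatments then give a 20.4 kcal/mol barrier in free energy (harmonic, 1 M) above the separated molecules at ωB97M-V/def2-TZVP//B3LYP-D3(BJ)/def2-SVP in the gas phase and a 20.7 kcal/mol barrier in free energy (low modes after Grimme, 1 M) above the separated molecules at ωB97M-V/def2-TZVP//B3LYP-D3(BJ)/def2-SVP in the gas phase.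

Where does the step lead? The path has a reaction energy that comes to -79.8 kcal/mol in electronic energy between the minima at the two ends of the path at B3LYP-D3(BJ)/def2-SVP in the gas phase. The step has a reaction energy that comes to -82.2 kcal/mol in electronic energy between the minima at the two ends of the path at ωB97M-V/def2-TZVP//B3LYP-D3(BJ)/def2-SVP in the gas phase.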